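Question: which bonds change in the step `CCOC(=O)/[C:7]([CH:2]=[CH2:9])=[CH:3]/[C:1](C)=[C:4]=O>>CCOC(=O)[C:7]1=[CH:2][CH2:9][C:4](=O)[C:1](C)=[CH:3]1`, and what barrier does it have?

As drawn, from left to right, this step is a six-electron ring closure of a dienylketene to a cyclohexa-2,4-dienone.

C4, one reacting atom, is the central carbon of the ketene: it is double-bonded to oxygen and to C1, and C1 bears a methyl group. C9, the other reacting atom, is the methylene end of the vinyl group on C7. C7 also bears the ethyl ester group and is double-bonded to C3, a carbon with one hydrogen that joins C7 to C1. C4-C9 forms between the two ends of this chain of six carbons. C4-C1 drops to a single bond, C3-C7 drops to a single bond and C2-C9 drops to a single bond. C1-C3 rises to a double bond and C7-C2 rises to a double bond. The product `CCOC(=O)[C:7]1=[CH:2][CH2:9][C:4](=O)[C:1](C)=[CH:3]1` has a six-membered carbon ring. In it C4 is a ketone carbon bonded to C9, and C9 is a ring methylene.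

Gas phase, electronic energies, barriers from the minimum at the reactant end of the path; the geometries come from B3LYP-D3(BJ)/def2-SVP. This step's barrier is 5.2 kcal/mol at B3LYP-D3(BJ)/def2-SVP and 8.5 kcal/mol at ωB97M-V/def2-TZVP: it moves by +3.3 kcal/mol. Over 62 steps of the class, computed alike, that change has a median of +3.7 kcal/mol; its middle eight tenths run from +3.3 kcal/mol to +3.9 kcal/mol: this step lies at the lower edge of that span. What carries over to a next step computed alike is the barrier at B3LYP-D3(BJ)/def2-SVP plus the class's median, with an allowance of 0.4 kcal/mol, as an estimate of the barrier at ωB97M-V/def2-TZVP: of the steps counted, eight of ten or more bear that out. Left as it stands, this step's 5.2 kcal/mol at B3LYP-D3(BJ)/def2-SVP lies 3.3 kcal/mol from its barrier at ωB97M-V/def2-TZVP; with the median added the sum reads 8.9 kcal/mol and misses by 0.4 kcal/mol: within the allowance. This step belongs to the 62 steps counted.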